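What can be read off the drawing before any number is asked for? The starting structure is `Fc1ccc(/[CH:3]=[CH:8]/[O:4][CH2:5][CH:9]=[CH2:1])cc1`. C3 carries the para-fluorophenyl ring and is joined by a double bond to C8, which is bound to O4. On the other side of O4 sits the methylene carbon C5, then C9, then the terminal methylene carbon C1. The fluorine stands at the other end of the ring from C3. The allyl part bears hydrogens only.

Which bonds have to change? C3-C1 forms and O4-C5 breaks. C8-O4 rises to a double bond, as does C5-C9. C3-C8 drops to a single bond, and C9-C1 drops to a single bond as well. The reacting atoms form a ring of six atoms at the transition state. The list of bonds is the same on both paths, and the paths go by the shape of that ring: boat or chair. The boat path gives `[CH2:5]=[CH:9][CH2:1][C@H:3]([CH:8]=[O:4])c1ccc(F)cc1` and the chair path gives `[CH2:5]=[CH:9][CH2:1][C@@H:3]([CH:8]=[O:4])c1ccc(F)cc1`, which are mirror images; the hand drawn is arbitrary, as each path gives both enantiomers.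

What would one say from the structures alone? The forecaster reasoned that a chair ring would keep the two three-atom parts staggered and apart. It reasoned that a boat ring would bring C9 and C8 close and eclipse the hydrogens of the two parts, which should also spoil some overlap at the new bond. The forecaster thought that the aryl group would not interfere in the chair and would offer the boat no relief. The fluorine was thought to act on both paths alike. The forecaster expected that the chair path would have the lower barrier, with a margin that it judged usual for an open-chain case.

An energy needs its convention: the level is ωB97M-V/def2-TZVP//B3LYP-D3(BJ)/def2-SVP in the gas phase and the energies are given in electronic energy, unless something else is named; a barrier is counted from the reactant at its lowest located minimum. On the order of the two barriers, the blind forecast that the chair path would have the lower barrier holds: the barrier in electronic energy above the reactant at its lowest located minimum at ωB97M-V/def2-TZVP//B3LYP-D3(BJ)/def2-SVP in the gas phase on the boat path, 35.7 kcal/mol, is higher than that on the chair path, 31.3 kcal/mol. As for the size of the gap, the blind forecast of 5.0 kcal/mol for the gap by which the chair path would lie below the other, both barriers taken in electronic energy above the reactant at its lowest located minimum at ωB97M-V/def2-TZVP//B3LYP-D3(BJ)/def2-SVP in the gas phase, came out 0.6 kcal/mol too large, which counts as a hit.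

What does each saddle point look like? The optimised boat structure has lengths of 2.47 Å for C3-C1 and 2.02 Å for O4-C5 at the boat transition state. The chair structure shows lengths of 2.39 Å for C3-C1 and 1.96 Å for O4-C5 at the chair transition state. How far a bond has come needs a measure: by bond order is meant the Wiberg bond order in the IAO basis, at B3LYP-D3(BJ)/def2-SVP. On the boat path, on average the two forming and breaking bonds stand at 44% of their change in bond order at the boat transition state, and O4-C5 is further along than C3-C1 at the boat transition state. On the chair path, on average the two forming and breaking bonds stand at 42% of their change in bond order at the chair transition state, and at the chair transition state, C3-C1 is less advanced than O4-C5. As to where the saddle points lie, the transition state is central in both paths.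

Now the verdict from the common zero. In the calculation, the barrier in electronic energy above the reactant at its lowest located minimum at ωB97M-V/def2-TZVP//B3LYP-D3(BJ)/def2-SVP in the gas phase of the boat path lies 4.4 kcal/mol above that of the chair path, and the chair path is favoured over the boat path, of the paths computed. Do the products tell the paths apart? Computed for both sides, the reaction energy in electronic energy between the separate, relaxed molecules of the two sides at ωB97M-V/def2-TZVP//B3LYP-D3(BJ)/def2-SVP in the gas phase on the chair path, -16.5 kcal/mol, and that on the boat path, -16.9 kcal/mol, are about the same. The small gap between the two enantiomers can only come from the conformers computed.

What sets the two transition states apart? For the breaking bond, O4-C5 at the boat transition state, 2.02 Å, is longer than that bond at the chair transition state, 1.96 Å. For the evenness of the bond changes, the synchronicity at the boat transition state, 0.57, is smaller than that at the chair transition state, 0.66. Does the C3-C1 distance go along with the barrier here? In this pair the lower barrier in electronic energy above the reactant at its lowest located minimum at ωB97M-V/def2-TZVP//B3LYP-D3(BJ)/def2-SVP in the gas phase goes with the shorter C3-C1 distance at the transition state.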